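I look at the drawing first. The reaction is `CCC/[C:3](C)=[S+:9]/[O-:8].c1cc([C:6]#[CH:4])co1>>CCC[C@@:3]1(C)[S:9][O:8][C:6](c2ccoc2)=[CH:4]1`. C3 carries a methyl group and a propyl group, and it is double-bonded to S9. S9 bears the formal plus charge and O8 bears the formal minus charge. C6 carries the furan ring. C4 is the terminal alkyne carbon, with its one hydrogen. As drawn, from left to right, this step is a 1,3-dipolar cycloaddition of a sulfine (a thiocarbonyl oxide) to an alkyne. I commit to the bookkeeping. Two bonds form, C3-C4 and O8-C6. C3-S9 drops to a single bond. C4-C6 is a triple bond on the left and a double bond on the right. The product ring has five atoms: C3, S9, O8, C6 and C4.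

Before any number, I take up the forecaster's reasoning. The forecaster reasoned that the alkyne had to push past two alkyl arms at C3. It judged alkynes to be stiffer partners than alkenes. It thought the dipole would lose its own delocalisation on the way up. The forecaster concluded that these costs would fix the height of the barrier. For the whole step, the forecaster reasoned that the carbon-sulfur pi bond and one alkyne pi bond would be traded for two new sigma bonds. It expected the charge separation of the sulfine to be neutralised. It judged the cost of the five-membered ring to be small. It expected the whole trade to run downhill.

Now I need an energy. Unless something else is named, an energy here is an electronic energy at ωB97M-V/def2-TZVP on geometries from B3LYP-D3(BJ)/def2-SVP in the gas phase, and a barrier is counted from the separated molecules. For this saddle point, the calculation gives a 23.8 kcal/mol barrier in electronic energy above the separated molecules at ωB97M-V/def2-TZVP//B3LYP-D3(BJ)/def2-SVP in the gas phase. The blind forecast of 19.0 kcal/mol for the barrier in electronic energy above the separated molecules at ωB97M-V/def2-TZVP//B3LYP-D3(BJ)/def2-SVP in the gas phase lies 4.8 kcal/mol under the calculated value.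

Where else can I count from? The same saddle point also has a 29.6 kcal/mol barrier in electronic energy above the complex of the two partners at ωB97M-V/def2-TZVP//B3LYP-D3(BJ)/def2-SVP in the gas phase. I keep both starting points in mind.

Now I hold the structures still and change only the level. Keeping the structures of the saddle point and of the minima on both sides as B3LYP-D3(BJ)/def2-SVP gave them, the barrier in electronic energy above the separated molecules in the gas phase is 12.9 kcal/mol at B3LYP-D3(BJ)/def2-SVP, 20.5 kcal/mol at B3LYP/6-31G(d), 16.4 kcal/mol at M06-2X/6-31G(d), 26.1 kcal/mol at ωB97X-D/def2-TZVP and 23.8 kcal/mol at ωB97M-V/def2-TZVP. I take the shifts one by one. Set against B3LYP-D3(BJ)/def2-SVP, B3LYP/6-31G(d)//B3LYP-D3(BJ)/def2-SVP raises the barrier, counted from the separated molecules, by 7.6 kcal/mol, both in electronic energy in the gas phase. Next, set against B3LYP-D3(BJ)/def2-SVP, M06-2X/6-31G(d)//B3LYP-D3(BJ)/def2-SVP raises the barrier, counted from the separated molecules, by 3.5 kcal/mol, both in electronic energy in the gas phase. Then, set against B3LYP-D3(BJ)/def2-SVP, ωB97X-D/def2-TZVP//B3LYP-D3(BJ)/def2-SVP raises the barrier, counted from the separated molecules, by 13.3 kcal/mol, both in electronic energy in the gas phase.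

Last, I ask where the step leads. The step ends with a reaction energy of -49.5 kcal/mol in electronic energy between the separate, relaxed molecules of the two sides at ωB97M-V/def2-TZVP//B3LYP-D3(BJ)/def2-SVP in the gas phase. The blind forecast of -36.0 kcal/mol for the reaction energy in electronic energy between the separate, relaxed molecules of the two sides at ωB97M-V/def2-TZVP//B3LYP-D3(BJ)/def2-SVP in the gas phase lies 13.5 kcal/mol over the calculated value. The path itself shows a reaction energy of -41.5 kcal/mol in electronic energy between the minima at the two ends of the path at ωB97M-V/def2-TZVP//B3LYP-D3(BJ)/def2-SVP in the gas phase. I also note a reaction energy of -49.3 kcal/mol in electronic energy between the minima at the two ends of the path at B3LYP-D3(BJ)/def2-SVP in the gas phase.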